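Note to self, reading the drawing of `N#C[S@:1]([S:4][CH3:7])=[O:3]>>[CH2:7]=[S:4].N#C[S:1][OH:3]` from the left. S1 bears the cyano group, O3 on a double bond, and S4. S4 bears the methyl carbon C7, and H7 is one of the three hydrogens on C7. S1 is drawn as a stereocentre. The step drawn here, read from left to right, is a syn elimination of a thiosulfinate over five centres, giving a thiocarbonyl compound and a sulfenic acid. In the chain O3, S1, S4, C7, H7, the two end atoms are the ones that bond to each other: H7-O3 forms. H7-C7 breaks, and S4-S1 breaks as well. At the saddle point these five reacting atoms form a ring of five atoms. On the right, C7-S4 rises to a double bond in `[CH2:7]=[S:4]`, which leaves S4 bonded to C7 alone. In `N#C[S:1][OH:3]`, S1-O3 drops to a single bond and O3 now bears the former H7. The two barriers are taken from the reactant at its lowest located minimum; one level serves throughout, B3LYP-D3(BJ)/def2-SVP, for geometries and harmonic frequencies too; free energies are for an ideal gas at 1 atm, 298.15 K; in this class one molecule passes through the saddle point. To the electronic barrier are added the changes in zero-point energy and thermal enthalpy and the entropy term, which is minus the temperature times the change in entropy. This step's barrier: 15.8 kcal/mol in electronic energy, 13.2 kcal/mol in free energy; the correction is -2.6 kcal/mol. Counted over 32 of the class's steps, the correction has a median of -3.3 kcal/mol; the middle four fifths reach from -3.8 kcal/mol to -2.8 kcal/mol; the step told here lies over that range. To estimate a further step of this class, take 3.3 kcal/mol off its electronic barrier and expect to be within 0.5 kcal/mol, as for at least four in five counted steps. Here: 12.5 kcal/mol with the median correction, 13.2 kcal/mol by the calculation: 0.7 kcal/mol apart, outside the margin. Oxidised sulfur needs a larger basis than def2-SVP. With the geometries unchanged, a better level, ωB97M-V/def2-TZVP, gives this step an electronic barrier of 28.7 kcal/mol.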